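The bond that forms and the bond that breaks are both set out in this step: `[Pd+:3](<-[P:4](C(C)(C)C)(C)C(C)(C)C)([c:6]1c2c(c(ccc2)CN(C)Cc2ccc(cc2)C(C)(C)c2ccccc2)sc1)<-[OH:1][B-:2](O)(O)[c:5]1sccc1>>[Pd:3](<-[P:4](C(C)(C)C)(C(C)(C)C)C)(<-[OH:1][B:2](O)O)([c:5]1sccc1)[c:6]1c2cccc(CN(Cc3ccc(C(C)(c4ccccc4)C)cc3)C)c2sc1` C5 leaves B2 for Pd3. In kind, the step is a transmetalation from boron to palladium. Before the step, Pd3 carries the benzothienyl carbon C6, a phosphine and the oxygen O1, while B2 carries O1, further hydroxyl groups and the thienyl carbon C5. The phosphine is di-tert-butylmethylphosphine, bound through P4. C5 already touches Pd3 at the start, though the drawing shows no bond between the two. A neural network potential named OrbMol v2 produced both energies and geometries. The benzothiophene ring also bears a tertiary amine arm, whose nitrogen holds a methyl group and a benzyl group with a cumyl substituent at its far end. After the step, Pd3 carries C5, C6, the phosphine and O1 of the neutral boron fragment, and B2 keeps only its hydroxyl groups.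

The forecaster saw a cationic palladium center held to the borate through O1, with C5 already leaning onto the open site, and judged the ring of Pd3, O1, B2 and C5 preorganized, in need of little reorganization. It took the anionic borate and its electron-rich thienyl group to make C5 a good nucleophile with a long, weakened bond to B2, which argued for a low barrier. The main cost, in its view, was that C5 had to end opposite P4, a strong donor that weakened the new bond, while the tert-butyl groups added some strain, eased by the methyl on phosphorus, and the remote amine arm stayed a spectator. It pictured a pair of opposite charges turning into a neutral square-planar diorganopalladium complex, with boric acid held weakly through O1 opposite C6 and boron regaining its empty orbital, planar geometry and oxygen donation. A strong bond from palladium to carbon replacing a weak bond from boron to carbon promised a clearly exothermic step. From that exothermic step and preorganized start it placed the saddle somewhat early to middling, with the forming bond already fairly short and the breaking bond only partly stretched.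

The calculation then takes over. The potential was trained to match ωB97M-V with def2-TZVPD. The energies come first here. The measure is gas-phase electronic energy, from the starting minimum. The computation shows a 5.0 kcal/mol barrier. One initial conformer stands behind the barrier. On the barrier the forecaster gave 9.0 kcal/mol, which is 4.0 kcal/mol too high. The end lies 3.3 kcal/mol below the start, which leaves a return barrier of 8.3 kcal/mol. The guess for the end minus the start, -14.0 kcal/mol, was 10.7 kcal/mol too low.

The carbon in transit is the atom to follow. Pd3-C5 goes from 2.28 Å through 2.13 Å at the transition state to 2.04 Å. For the forming bond at the transition state the forecast stood at 2.22 Å, 0.09 Å too long. C5-B2 passes from 1.69 Å before the step to 2.03 Å in the transition state. The guess for the breaking bond at the transition state, 1.85 Å, ended up 0.18 Å too short. At the transition state the four atoms on Pd3 pair off, C5 across from P4 and O1 across from C6. The remaining contacts on the metal complete the picture. Pd3-P4 moves from 2.27 Å before the step to 2.32 Å at the transition state and to 2.37 Å after the step, and before the step Pd3-O1 is 2.14 Å, at the transition state 2.18 Å. At the saddle point the angle C6-Pd3-C5 comes to 87°; it is 100° before the step and 81° after the step. Boron's side of the exchange comes last. B2-O1 passes from 1.54 Å through 1.46 Å in the transition structure to 1.40 Å. The sum of the three oxygen-boron-oxygen angles at B2 reads 345° at the transition state, against 329° before the step and 360° after the step. No further arrangement of the groups round palladium was computed.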